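A: The forecaster could see the structures, the bonds that change, the level, the medium and what was asked. It could see no number of the calculation. The step as drawn is `C[C@@]1(c2ccc(F)cc2)C[C@@H:7]2[CH:8]=[CH:6][C@H:3]1[C:9](=O)[O:1]2>>O=[C:9]=[O:1].C[C@@]1(c2ccc(F)cc2)C[CH:7]=[CH:8][CH:6]=[CH:3]1`.

B: Name the step, then read the drawing.

A: The step drawn here, read from left to right, is a retro-Diels-Alder loss of carbon dioxide from the bicyclic adduct of a 2-pyrone and an alkene.

A: A six-membered carbon ring carries a methyl group and a fluorophenyl group on one quaternary carbon, with a methylene group next to that carbon. The quaternary carbon is bonded to C3 and the methylene group to C7. A bridge joins C3 and C7: C3 is bonded to the carbonyl carbon C9, and C7 to the oxygen O1, which closes the bridge to C9. The ring also holds the drawn double bond between C6 and C8. Two bonds break, C3-C9 and C7-O1. C3-C6 rises to a double bond, C8-C7 rises to a double bond, C6-C8 drops to a single bond, and O1-C9 gains double-bond character.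

B: What did the forecaster make of the two breaking bonds?

A: The forecaster reasoned that C3-C9 would stretch the further of the two, since allylic stabilization should develop at C3. It expected C7-O1 to stay the shorter, since the oxygen would hold onto C7 until carbon dioxide had nearly formed.

B: And the transition state as a whole?

A: The forecaster judged that an exothermic step with modest bond stretching would have a central transition state.

B: The barrier?

A: The forecaster reasoned that the conjugated diene and carbon dioxide would be strongly favourable, and it guessed its figure for the barrier from that.

B: Now the calculation, starting with the carbon-carbon bond.

A: The optimised structure has a C3-C9 distance of 1.53 Å at the reactant end of the path. The saddle point shows a C3-C9 distance of 1.77 Å at the transition state. The forecast of 2.25 Å for C3-C9 is 0.48 Å longer than the calculated value.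

B: Now the carbon-oxygen bond.

A: The same structure has a C7-O1 distance of 1.45 Å at the reactant end of the path, and the saddle point shows a C7-O1 distance of 2.21 Å at the transition state. The forecast of 1.95 Å for C7-O1 is 0.26 Å shorter than the calculated value.

B: How far have the bonds come at that point?

A: The bond orders are of Wiberg's kind, in the IAO basis and the charges are IAO charges, at B3LYP-D3(BJ)/def2-SVP. The saddle point holds C3-C9 with a bond order of 0.61 at the transition state and C7-O1 with a bond order of 0.26.

B: And the other bonds of the ring and the bridge?

A: In the ring stand C3-C6 with a bond order of 1.26, C8-C7 with a bond order of 1.44 and C6-C8 with a bond order of 1.45. Inside the departing carbon dioxide stands O1-C9 with a bond order of 1.50.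

B: What do the bridge atoms carry in charge?

A: On the oxygen the calculation has O1 with a charge of -0.34 e at the reactant end of the path against O1 with a charge of -0.45 e at the transition state. Its neighbour shows C9 with a charge of 0.51 e at the reactant end of the path against C9 with a charge of 0.52 e at the transition state.

B: Put the two breaking bonds on one scale.

A: C3-C9 stands at 35% of its change in bond order, and C7-O1 stands at 71% of its change in bond order. On average the two breaking bonds stand at 53% of their change in bond order. The saddle point carries a synchronicity of 0.66 at the transition state. At the transition state, C3-C9 is less advanced than C7-O1.

B: What kind of transition state is this?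

A: The blind forecast that the transition state would be central holds: this is a central transition state. Along the path the bonds change in one stage, and along the path C3-C9 lags behind C7-O1.

B: That leaves the energies.

A: Energies are given in electronic energy at ωB97M-V/def2-TZVP//B3LYP-D3(BJ)/def2-SVP in the gas phase, unless something else is named, and a barrier is counted from the reactant at its lowest located minimum. For the step as a whole the calculation has a reaction energy of -2.4 kcal/mol in electronic energy between the separate, relaxed molecules of the two sides at ωB97M-V/def2-TZVP//B3LYP-D3(BJ)/def2-SVP in the gas phase.

B: And the climb?

A: The climb comes out as a barrier in electronic energy above the reactant at its lowest located minimum at ωB97M-V/def2-TZVP//B3LYP-D3(BJ)/def2-SVP in the gas phase that comes to 38.5 kcal/mol. The blind forecast of 32.0 kcal/mol for the barrier in electronic energy above the reactant at its lowest located minimum at ωB97M-V/def2-TZVP//B3LYP-D3(BJ)/def2-SVP in the gas phase lies 6.5 kcal/mol under the calculated value.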